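Three bonds are at stake in `COC(=O)[C:6]1([C:3](=O)[N:2]=[N+:9]=[N-:8])CC1>>COC(=O)[C:6]1([N:2]=[C:3]=O)CC1.[N:9]#[N:8]`: C6-N2 forms, and C6-C3 and N2-N9 break. Two further bonds change their order in the same step. C3-N2, a single bond in the reactant as drawn, rises to a double bond, and N9-N8, a double bond in the azide as drawn, is the triple bond of `[N:9]#[N:8]` in the product. The reactant `COC(=O)[C:6]1([C:3](=O)[N:2]=[N+:9]=[N-:8])CC1` is built on a cyclopropane ring of three carbon atoms. C6 is the ring carbon that bears both the methyl ester group and the carbonyl carbon C3. C3 carries a doubly bonded oxygen and the azide chain N2, N9, N8, in which N9 bears the formal positive charge and N8 the formal negative charge. The bond list describes a shift: C6 passes from C3 to the neighbouring nitrogen N2, while N2 parts from N9, and N9 leaves with N8 as neutral dinitrogen. The atom count can be followed through the drawn structures. C6 has four bonds on both sides: two in the ring, one to the ester carbon, and one to C3 in the reactant or to N2 in the product. N2 has two neighbours on both sides: C3 and N9 in the reactant, C6 and C3 in the product. C3 has three neighbours in the reactant and two in `COC(=O)[C:6]1([N:2]=[C:3]=O)CC1`, where it stands between N2 and its oxygen, with a double bond to each. The product is an isocyanate, and its ester group and ring appear as in the reactant. No structure was relaxed in a solvent: each number there rests on single points at the gas-phase geometries and is set against the gas phase; energies are electronic, at B3LYP-D3(BJ)/def2-SVP, the barrier counted from the minimum at the reactant end of the path; 0.5 kcal/mol or less counts as about the same. In the calculation the step has a barrier of 37.6 kcal/mol in the gas phase. In acetonitrile the conductor-like model lowers the barrier by 1.8 kcal/mol and SMD lowers it by 1.2 kcal/mol. In toluene the conductor-like model lowers the barrier by 1.0 kcal/mol and SMD lowers it by 0.4 kcal/mol: the second counts as about the same as in the gas phase. Acetonitrile leaves the barrier 0.8 kcal/mol below where toluene leaves it, both in the conductor-like model. Charges are IAO charges. The labelled atoms are the ring carbon C6, the carbonyl carbon C3 and the three azide nitrogens N2, N9 and N8, and at them C6-N2 forms, C6-C3 and N2-N9 break, C3-N2 rises to a double bond and N9-N8 gains triple-bond character. At the transition state the labelled atoms bear 0.41 e less charge, signs aside, than at the reactant end of the path. In every 100 steps computed alike whose labelled atoms bear over 0.10 e less charge, signs aside, at the transition state, acetonitrile in the conductor-like model lowers the barrier in 31, raises it in 33 and leaves it about the same in 36: this step belongs to the 31 with the lower barrier; in SMD acetonitrile lowers this step's barrier. This step's gas-phase barrier is better taken from ωB97M-V/def2-TZVP, which on the same geometries gives 29.0 kcal/mol.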